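Which groups sit on the reacting atoms in `C=C[N:9]=[N+:6]=[N-:1].FC[C:5]#[CH:8]>>C=C[n:9]1[n:6][n:1][cH:8][c:5]1CF`? The step drawn here, read from left to right, is a 1,3-dipolar cycloaddition of an azide to an alkyne.

In the azide, a vinyl group sits on N9, which is joined to N6, the middle nitrogen, with its formal positive charge. The terminal nitrogen, N1, carries the formal negative charge and no substituent. In the alkyne, C5 bears a fluoromethyl group and C8 bears one hydrogen.

Which new bonds join the two molecules? Two bonds form: N9-C5 joins the vinyl-bearing nitrogen to the fluoromethyl-bearing carbon, and N1-C8 joins the terminal nitrogen to the carbon with the hydrogen.

What becomes of the multiple bonds? N9-N6 and N6-N1, drawn double in the azide, and C5-C8, drawn triple in the alkyne, all end as bonds of a five-membered ring of three nitrogens and two carbons.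

Every barrier is taken from the separated molecules; every structure stays as optimised in the gas phase; a solvent model changes the energy alone; all barriers rest on electronic energies from B3LYP-D3(BJ)/def2-SVP. This step's barrier stands at 12.7 kcal/mol in the gas phase and at 13.6 kcal/mol in a conductor-like polarizable continuum model of toluene, a shift of +0.9 kcal/mol with the change of medium. With 486 steps of this class counted, the shifts centre on a median of +1.1 kcal/mol, with eight of ten inside +0.6 kcal/mol to +1.7 kcal/mol; this step belongs to those counted and lies within that span. As for a further step of this class, the estimate of the barrier in the conductor-like model of toluene is the value in the gas phase plus 1.1 kcal/mol, plus or minus 0.6 kcal/mol, the span's greatest distance from the median; no error of a continuum model is in that margin, only the spread of the shift; more than half of the median shift is margin here (0.6 kcal/mol of 1.1 kcal/mol): the direction carries to a further step, the size much less so. For the step at hand, 12.7 kcal/mol plus 1.1 kcal/mol gives 13.8 kcal/mol, and the calculation in the conductor-like model of toluene has 13.6 kcal/mol; the gap, 0.2 kcal/mol, lies inside the margin; had nothing been added, 0.9 kcal/mol would lie between the two.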